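In `[BH3-:4][NH3+:9].Cc1ccc(C[CH:1]=[O:5])cc1>>[BH2:4][NH2:9].Cc1ccc(C[CH2:1][OH:5])cc1`, the bonds to be made are H9-O5 and H4-C1, and the bonds to be broken are H9-N9 and B4-H4. As drawn, from left to right, this step is a transfer of two hydrogens from an amine borane to a carbonyl group.

What supplies the two hydrogens? The amine borane `[BH3-:4][NH3+:9]` consists of two heavy atoms, B4 and N9, joined by a single bond. B4 carries three hydrogens, H4 among them, and a formal negative charge. N9 carries three hydrogens, H9 among them, and a formal positive charge. Each of these two atoms has the other as its one heavy neighbour.

What receives them? The partner `Cc1ccc(C[CH:1]=[O:5])cc1` is an aldehyde. Its C1 is joined to O5 by a double bond and carries one hydrogen and a methylene group. That methylene group links C1 to a six-membered benzene ring, and a methyl group stands on the ring carbon opposite. O5 is bonded to C1 alone.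

Where does each hydrogen go? H4 passes from B4 to C1, and H9 passes from N9 to O5. Each of the two hydrogens thus changes molecule, and the two partners exchange no heavy atom.

What is new in the products? In `Cc1ccc(C[CH2:1][OH:5])cc1`, a primary alcohol, C1 now bears two hydrogens, O5 bears one, and C1-O5 drops to a single bond. In `[BH2:4][NH2:9]`, B4 and N9 each bear two hydrogens and carry no formal charge as drawn, and their bond is drawn single on both sides of the arrow.

Gas phase, electronic energies, barriers from the complex of the two partners; the geometries come from B3LYP-D3(BJ)/def2-SVP. The barriers here count from the complex to which the two molecules first bind: at M06-2X/def2-TZVP it lies 12.5 kcal/mol below them, and from them the barrier would read -1.1 kcal/mol, a negative number.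

The barrier of this step: 11.4 kcal/mol at M06-2X/def2-TZVP; 13.9 kcal/mol at ωB97M-V/def2-TZVP; the move, +2.5 kcal/mol. Over 155 steps of the class, computed alike, that change has a median of +2.3 kcal/mol; its middle eight tenths run from +1.7 kcal/mol to +2.9 kcal/mol: this step lies inside that span. In eight of ten or more of these steps the class's median, added to the barrier at M06-2X/def2-TZVP, gave the barrier at ωB97M-V/def2-TZVP to within 0.6 kcal/mol: on a next step of the class computed alike allow for that much. On this step itself 11.4 kcal/mol with the median added gives 13.7 kcal/mol, 0.2 kcal/mol from the 13.9 kcal/mol at ωB97M-V/def2-TZVP: within that allowance; with nothing added the two barriers lie 2.5 kcal/mol apart; this step is itself among the 155 steps counted.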